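Two new bonds have to be made in `C[C:3]#[N+:6][S-:2].CC/[CH:4]=[CH:7]/C=O>>CC[C@H:4]1[S:2][N:6]=[C:3](C)[C@@H:7]1C=O`: C3-C7 and S2-C4. As drawn, from left to right, this step is a 1,3-dipolar cycloaddition of a nitrile sulfide to an alkene.

What are the two molecules? On the left you have a short chain, C3, N6 and S2 in a row, with a triple bond between C3 and N6. N6 carries the formal positive charge and S2 the formal negative charge. The partner is an unsaturated aldehyde, with its double bond between C4 and C7.

Which bonds break? None is drawn as breaking outright. You see two bonds change their drawn order: C3-N6 drops to a double bond, and C7-C4 drops to a single bond.

What does each reacting atom carry? C3 bears a methyl group. N6 bears no substituent: its neighbours are C3 and S2 alone. S2 is the end of the chain, with N6 as its one neighbour. C4 bears an ethyl group and one hydrogen. C7 bears a formyl group and one hydrogen, and the carbonyl carbon of that group is the next atom out from C7. The methyl, ethyl and formyl groups keep their own bonds in this step.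

Now walk round the product. S2 has N6 and C4 as neighbours. C3 has N6, C7 and the methyl carbon. C4 has S2, C7 and the ethyl group. C7 has C3, C4 and the formyl group. Start at S2 and you pass N6, C3, C7 and C4, then arrive back at S2. The product is a five-membered ring with one sulfur, one nitrogen and three carbons. The formal charges of the left-hand molecule are gone from it as drawn, and C4 and C7 are both drawn as stereocentres. In the transition state the carbonyl of the formyl group lies s-trans to the reacting double bond between C4 and C7.

Where on the path between the two ends does the saddle point of this step stand?

Counted from the complex of the two partners, the energies are electronic, at B3LYP-D3(BJ)/def2-SVP in the gas phase; how far a bond has come is measured by the share made of its change in Wiberg bond order from end to end of the path. 10.5 kcal/mol up to the saddle point, -27.7 kcal/mol from end to end of the path. The saddle point in numbers: C3-C7 2.28 Å (bond order 0.25) and S2-C4 2.57 Å (bond order 0.35). There the two forming bonds have come 31% of their way on the mean; in its class, 410 steps computed alike, the median is 27% and eight of ten lie between 22% and 32%: this step lies at the upper edge of that span, within a point of its end. Halved at the median of their reaction energies, -33.6 kcal/mol, these steps show a median of 26% at the saddle points of the more downhill half and of 29% in the other half: in this class the bonds have come less far at the saddle points of the more downhill steps; this step is of the less downhill half. Over 87 classes computed alike the classes' saddle points lie at a median of 27% in the most downhill third of the classes, by their median reaction energies (-107.9 kcal/mol to -31.5 kcal/mol), of 39% in the middle third and of 51% in the third at the uphill end (-9.5 kcal/mol to +39.7 kcal/mol); this step's class, at -33.6 kcal/mol, stands in the first third; for related steps textbooks know this direction, the more downhill the earlier the saddle point, as the Hammond postulate. On a next step of this step's class allow for 5 points to either side of the class's median: eight of ten or more of its steps lie within that; less far the more downhill that next step is. For steps of this kind the more reliable ωB97M-V/def2-TZVP puts the reaction energy about 10 kcal/mol lower than B3LYP-D3(BJ)/def2-SVP does, which would make it about -38 kcal/mol for this step. At ωB97M-V/def2-TZVP the median reaction energy for this step's class would be about -44 kcal/mol in place of -33.6 kcal/mol.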